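The reaction as drawn is `C[C:8]([CH3:9])=[C:5](C)/[CH:2]=[N:3]/C(F)(F)F>>C[C:8](=[CH2:9])/[C:5](C)=[CH:2]\[NH:3]C(F)(F)F`. The step drawn here, read from left to right, is a [1,5] sigmatropic shift of hydrogen from a methyl group, cis to the imine carbon and facing the lone pair of nitrogen, to the nitrogen of a 1-azadiene, giving a dienamine. N3 carries a trifluoromethyl group and is double-bonded to C2, which bears one hydrogen and is joined to C5. C5 carries a methyl group and is double-bonded to C8. C8 bears a second methyl group besides C9, the methyl carbon that holds H9 and two further hydrogens. Five heavy atoms, C9, C8, C5, C2 and N3, form the chain that links the carbon losing H9 to the nitrogen receiving it. Read from left to right, the H9-C9 bond breaks and the H9-N3 bond forms. Along the chain, C9-C8 rises to a double bond, C8-C5 drops to a single bond, C5-C2 rises to a double bond and C2-N3 drops to a single bond. In the product, C9 is a methylene end on C8, and N3 bears the former H9, the trifluoromethyl group and C2 through single bonds. The geometries come from B3LYP-D3(BJ)/def2-SVP; the barriers, electronic energies in the gas phase, count from the reactant at its lowest located minimum. From M06-2X/def2-TZVP to ωB97M-V/def2-TZVP this step's barrier goes from 28.1 kcal/mol to 28.7 kcal/mol: by +0.6 kcal/mol. The median move among 193 steps of its class computed alike is +0.5 kcal/mol; the middle eight tenths reach from +0.2 kcal/mol to +0.8 kcal/mol: this step lies inside that span. Take what M06-2X/def2-TZVP gives for the barrier of a next step computed alike, add the class's median, and the result estimates the ωB97M-V/def2-TZVP barrier within an allowance of 0.3 kcal/mol: the sum lay that near in eight of ten or more of the steps counted. The bare distance between this step's two barriers is 0.6 kcal/mol; the sum with the median is 28.6 kcal/mol, 0.1 kcal/mol the distance left: within the allowance. This step belongs to the 193 steps counted.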